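At the reactant end there are two separate molecules. The azide is `COC[N:1]=[N+:8]=[N-:2]`: a methoxymethyl group sits on N1, the central nitrogen N8 carries the formal positive charge, and the terminal nitrogen N2 carries the negative one. The alkyne is `COB(OC)[C:6]#[CH:3]`: C3 is the terminal carbon with its hydrogen, and C6 holds the boron with its two methoxy groups. The product is `COC[n:1]1[n:8][n:2][cH:3][c:6]1B(OC)OC`, a five-membered ring of three nitrogens and two carbons. In it the substituted nitrogen is joined to the boron-bearing carbon, so the methoxymethyl group and the boronate stand on neighbouring ring atoms.

Reading the drawings side by side gives the bookkeeping. N1-C6 forms, and N2-C3 forms. The triple bond C6-C3 of the alkyne is drawn as a ring double bond in the product. Nothing is cut off either molecule; every atom of the two partners ends up in the triazole.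

Three questions are open. How high is the climb? Where on the way does the top lie? And how far has each of the two new bonds come at a given point of the way?

Two conventions are needed for what comes next. For the energies, unless something else is named, an energy here is an electronic energy at B3LYP-D3(BJ)/def2-SVP in the gas phase, and a barrier is counted from the complex of the two partners. For the bonds, by bond order is meant the Wiberg bond order in the IAO basis.

Now the height of the climb. The calculation finds a barrier of 18.0 kcal/mol in electronic energy above the complex of the two partners at B3LYP-D3(BJ)/def2-SVP in the gas phase. On the same geometries, the second method gives a barrier of 23.0 kcal/mol in electronic energy above the complex of the two partners at ωB97M-V/def2-TZVP//B3LYP-D3(BJ)/def2-SVP in the gas phase.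

As for the place of the top, the transition state lies at 31% of the stretch of the path in which the bonds change. Judged by how far the bond changes have come, the transition state is early. On the course as a whole, the path runs in one stage.

Past the top, the thing to look at is the pair of contacts between the ends of the azide and the two alkyne carbons. What are the distances there, and what does each contact already count for as a bond? In the computed path, 48% into the stretch of the path in which the bonds change, the electronic energy at B3LYP-D3(BJ)/def2-SVP in the gas phase stands at 12.0 kcal/mol above the complex of the two partners; N1-C6 is 2.15 Å long (bond order 0.44), N2-C3 is 1.73 Å long (0.73).

The calculation also marks the midpoint of each new bond. N2-C3 is half changed at 46% of the stretch of the path in which the bonds change. N1-C6 is half changed at 62% of that stretch.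

What remains is the product end, where the ring is to be compared with the drawn triazole. The same two contacts are the ones to read, along with the energy relative to the starting pair. Close to the end of the stretch, 97% into the stretch of the path in which the bonds change, the electronic energy at B3LYP-D3(BJ)/def2-SVP in the gas phase stands at 43.7 kcal/mol below the complex of the two partners; N1-C6 is 1.50 Å long (bond order 1.12), N2-C3 is 1.38 Å long (1.28).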